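`CC(C)(C)O[C@H:8]1[C:7](C)=[C:6](C)[C:1]1=O`

I start with the ring as drawn. It has four atoms: C1, C6, C7 and C8. C1 is the carbonyl carbon, with its oxygen outside the ring. C8 is the saturated corner. It carries one hydrogen and a tert-butoxy group, joined through oxygen. C8 is bonded to C1 on one side and to C7 on the other. C7 and C6 share the ring double bond, and each of them bears a methyl group. So the oxygen substituent sits right on one end of the bond C1-C8, and the carbonyl group supplies the other end. That is all the substitution there is.

Now the step itself, as drawn: `CC(C)(C)O[C@H:8]1[C:7](C)=[C:6](C)[C:1]1=O>>CC(C)(C)O/[CH:8]=[C:7](\C)[C:6](C)=[C:1]=O`.

The step drawn here, read from left to right, is an electrocyclic ring opening of a cyclobutenone to a vinylketene.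

I read the changes off the two sides. C1-C8 breaks. No new bond forms between atoms that were apart. C7-C8 rises to a double bond. C1-C6 rises to a double bond, so C1 ends up with two double bonds, one to C6 and one to its oxygen. C6-C7 drops to a single bond. The open chain runs C8, C7, C6, C1, with the tert-butoxy group on C8 and the methyl groups on C7 and C6. Four bonds are involved, and only one of them is lost.

Now the expectations. From the structures one would expect all four changes to run through one concerted transition state. The forecaster reasoned that the path would have one stage and no intermediate. The forecaster argued that the tert-butoxy group on C8 should rotate outward as the ring opens. Its oxygen lone pair was expected to mix with the breaking bond and then with the new enol ether. The forecaster thought that this mixing would ease the barrier. The two methyl groups were expected to ease the opening slightly as well. The open form should gain from conjugation, and the forecaster expected the reaction to be roughly thermoneutral. The forecaster concluded that the transition state should be central, with the breaking bond partly stretched and the rotation partly done.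

Now I walk the path from the ring end. The bond orders are of Wiberg's kind, in the IAO basis. What follows is electronic energy at B3LYP-D3(BJ)/def2-SVP in the gas phase wherever nothing else is named, with each barrier counted from the minimum at the reactant end of the path.

How far apart are C1 and C8 near the start of the stretch? At 1% of the stretch of the path in which the bonds change the electronic energy at B3LYP-D3(BJ)/def2-SVP in the gas phase is 8.0 kcal/mol above the minimum at the reactant end of the path, with C1-C8 at 1.63 Å (bond order 0.84).

What do the same two atoms show further along? At 50% of that stretch the energy is 22.7 kcal/mol, with C1-C8 at 2.02 Å (bond order 0.51).

At 50% of that stretch the path is not yet at its end: the energy there lies 19.7 kcal/mol above the minimum at the product end of the path. The step carries a 3.0 kcal/mol reaction energy in electronic energy between the minima at the two ends of the path at B3LYP-D3(BJ)/def2-SVP in the gas phase.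

How high is the saddle point? The calculation finds a barrier in electronic energy above the minimum at the reactant end of the path at B3LYP-D3(BJ)/def2-SVP in the gas phase that comes to 23.6 kcal/mol. Beside it stands a barrier in electronic energy above the minimum at the reactant end of the path at ωB97M-V/def2-TZVP//B3LYP-D3(BJ)/def2-SVP in the gas phase that comes to 27.4 kcal/mol. On the height, the blind forecast of 25.0 kcal/mol for the barrier in electronic energy above the minimum at the reactant end of the path at B3LYP-D3(BJ)/def2-SVP in the gas phase came out 1.4 kcal/mol too high, which counts as a hit.

Where does the transition state lie? The transition state lies at 57% of the stretch of the path in which the bonds change. And the breaking bond? C1-C8 reaches half of its change at 53% of that stretch. Then the position: the blind forecast that the transition state would be central holds: judged by how far the bond changes have come, the transition state is central.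

How many stages does the path have? The forecast that the path would run in one stage holds: the path has a single stage.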